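How far can a forecast made from the structures alone get on this step?

Let us begin with what the forecaster could see: the structures, the bonds that change, the level and the medium. It could see no number of the calculation. The step as drawn is `C/[N:7]=[C:1](\c1cccc([N+](=O)[O-])c1)[N:4]=[N+:3]=[N-:9]>>C[n:7]1[c:1](-c2cccc([N+](=O)[O-])c2)[n:4][n:3][n:9]1`.

The step drawn here, read from left to right, is an azide-tetrazole ring closure.

Read the left side slowly. N7 carries the methyl group and is double-bonded to C1. C1 also carries an aryl ring with a nitro group on it, and it carries N4, the start of the azide chain N4, N3, N9. On the right the end of that chain is joined to N7. The product ring has five members, four nitrogens and one carbon. One bond forms, N7-N9, and none breaks. C1-N4, N7-C1 and N3-N9 neither form nor break.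

Now follow the forecaster's thinking. The forecaster reasoned that the lone pair on N7 would add to N9, the end of the azide. It argued that the straight azide chain would have to bend during closure, and that this bending would be the main cost. It thought that the nitro group would make N7 a weaker donor and raise the barrier slightly, and that the methyl group would help a little. It reasoned that a strongly exothermic closure would keep the geometry from being late, and that the bending would keep it from being very early. It concluded that the transition state would be central. The forecaster guessed one figure for the barrier and one length for N7-N9 at that point.

Now to the height of the step: barriers are counted from the reactant at its lowest located minimum; unless something else is named they are given in electronic energy, in the gas phase, at PBE0-D3(BJ)/def2-TZVP//B3LYP-D3(BJ)/def2-SVP. The calculation arrives at a barrier in electronic energy above the reactant at its lowest located minimum at PBE0-D3(BJ)/def2-TZVP//B3LYP-D3(BJ)/def2-SVP in the gas phase that comes to 13.8 kcal/mol. The blind forecast of 19.0 kcal/mol for the barrier in electronic energy above the reactant at its lowest located minimum at PBE0-D3(BJ)/def2-TZVP//B3LYP-D3(BJ)/def2-SVP in the gas phase lies 5.2 kcal/mol over the calculated value.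

Over the whole step, the two sides are separated by a reaction energy in electronic energy between the separate, relaxed molecules of the two sides at PBE0-D3(BJ)/def2-TZVP//B3LYP-D3(BJ)/def2-SVP in the gas phase that comes to -22.7 kcal/mol. The path runs in one stage.

Next, the new bond. The finished ring has N7-N9 at 1.35 Å at the product end of the path, and the saddle point has N7-N9 at 2.19 Å at the transition state. The forecast of 2.00 Å for N7-N9 is 0.19 Å shorter than the calculated value.

Charges and bond orders come next, and here the charges are IAO charges and the bond orders are of Wiberg's kind, in the IAO basis, at B3LYP-D3(BJ)/def2-SVP. The calculation has N7 with a charge of -0.31 e at the reactant end of the path and N7 with a charge of -0.24 e at the transition state. The end of the azide chain shows N9 with a charge of -0.12 e at the reactant end of the path and N9 with a charge of -0.07 e at the transition state.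

What does the saddle point look like, bond by bond? The optimised structure has N7-N9 with a bond order of 0.32, C1-N4 with a bond order of 1.09 and N7-C1 with a bond order of 1.74. Beside these stands N3-N9 with a bond order of 2.21. N7-N9 stands at 23% of its change in bond order. The blind forecast that the transition state would be central does not hold: the transition state is early.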